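Start with the drawing: `CO[C:8]([CH:1]=[CH2:9])=[CH2:6].C/[N:4]=[CH:7]/C1CC1>>CO[C:8]1=[CH:1][CH2:9][C@@H:7](C2CC2)[N:4](C)[CH2:6]1`. In the diene `[CH2:9]=[CH:1][C:8](=[CH2:6])OC` the methoxy group sits on the inner carbon C8, which is also bonded to the methylene end C6 and to C1. C1 carries one hydrogen and is joined to the other methylene end, C9. In `C/[N:4]=[CH:7]/C1CC1` the nitrogen N4 bears a methyl group, and its double-bond partner C7 bears the cyclopropyl group and one hydrogen. Two bonds form: C9-C7 and C6-N4. C1-C8 rises to a double bond, and C9-C1, C8-C6 and C7-N4 each drop to a single bond. The product `CO[C:8]1=[CH:1][CH2:9][C@@H:7](C2CC2)[N:4](C)[CH2:6]1` has a ring of six atoms, C8, C1, C9, C7, N4 and C6, with the methoxy group still on C8.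

The step drawn here, read from left to right, is a hetero-Diels-Alder reaction of a diene with a heterodienophile.

The saddle point and the minima on both sides were optimised at B3LYP-D3(BJ)/def2-SVP, and every other level here is a single point on those geometries. At the saddle point the reacting atoms form a ring of six atoms, and the shape is endo, with cyclopropyl as the reference group. How high is the barrier at the geometry's own level? How far does the number differ at each of the other levels, and what does the reaction energy come to at each?

The level is B3LYP-D3(BJ)/def2-SVP in the gas phase, the energies are given in electronic energy and a barrier is counted from the separated molecules, unless something else is named. The climb to the saddle point comes out as a barrier of 26.9 kcal/mol above the separated molecules, in electronic energy at B3LYP-D3(BJ)/def2-SVP in the gas phase. For the whole step the calculation has a reaction energy that comes to -31.8 kcal/mol between the separate, relaxed molecules of the two sides, in electronic energy at B3LYP-D3(BJ)/def2-SVP in the gas phase.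

Same basis set, another functional: the single point carries a barrier of 24.8 kcal/mol above the separated molecules, in electronic energy at PBE0-D3(BJ)/def2-SVP//B3LYP-D3(BJ)/def2-SVP in the gas phase. Set against the geometry's own level, from B3LYP-D3(BJ)/def2-SVP to PBE0-D3(BJ)/def2-SVP//B3LYP-D3(BJ)/def2-SVP the barrier, counted from the separated molecules, falls by 2.1 kcal/mol; both barriers are in electronic energy in the gas phase. The whole step there comes with a reaction energy that comes to -41.5 kcal/mol between the separate, relaxed molecules of the two sides, in electronic energy at PBE0-D3(BJ)/def2-SVP//B3LYP-D3(BJ)/def2-SVP in the gas phase.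

Next come two single points that share a functional and differ in basis set. The first has a barrier of 29.3 kcal/mol above the separated molecules, in electronic energy at M06-2X/6-31G(d)//B3LYP-D3(BJ)/def2-SVP in the gas phase. As a shift, from B3LYP-D3(BJ)/def2-SVP to M06-2X/6-31G(d)//B3LYP-D3(BJ)/def2-SVP the barrier, counted from the separated molecules, rises by 2.4 kcal/mol; both barriers are in electronic energy in the gas phase. Its partner figure for the whole step is a reaction energy that comes to -36.6 kcal/mol between the separate, relaxed molecules of the two sides, in electronic energy at M06-2X/6-31G(d)//B3LYP-D3(BJ)/def2-SVP in the gas phase. The second basis set brings a barrier of 33.0 kcal/mol above the separated molecules, in electronic energy at M06-2X/def2-TZVP//B3LYP-D3(BJ)/def2-SVP in the gas phase. Again as a shift, from B3LYP-D3(BJ)/def2-SVP to M06-2X/def2-TZVP//B3LYP-D3(BJ)/def2-SVP the barrier, counted from the separated molecules, rises by 6.1 kcal/mol; both barriers are in electronic energy in the gas phase. The whole step then carries a reaction energy that comes to -30.7 kcal/mol between the separate, relaxed molecules of the two sides, in electronic energy at M06-2X/def2-TZVP//B3LYP-D3(BJ)/def2-SVP in the gas phase.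

The last pair also shares a functional. Its first member has a barrier of 30.4 kcal/mol above the separated molecules, in electronic energy at ωB97X-D/def2-SVP//B3LYP-D3(BJ)/def2-SVP in the gas phase. Counted as a shift, from B3LYP-D3(BJ)/def2-SVP to ωB97X-D/def2-SVP//B3LYP-D3(BJ)/def2-SVP the barrier, counted from the separated molecules, rises by 3.5 kcal/mol; both barriers are in electronic energy in the gas phase. For the whole step it has a reaction energy that comes to -39.8 kcal/mol between the separate, relaxed molecules of the two sides, in electronic energy at ωB97X-D/def2-SVP//B3LYP-D3(BJ)/def2-SVP in the gas phase. The other member brings a barrier of 32.8 kcal/mol above the separated molecules, in electronic energy at ωB97X-D/6-311+G(d,p)//B3LYP-D3(BJ)/def2-SVP in the gas phase. Its shift reads like this: from B3LYP-D3(BJ)/def2-SVP to ωB97X-D/6-311+G(d,p)//B3LYP-D3(BJ)/def2-SVP the barrier, counted from the separated molecules, rises by 5.9 kcal/mol; both barriers are in electronic energy in the gas phase. The step closes the list with a reaction energy that comes to -33.3 kcal/mol between the separate, relaxed molecules of the two sides, in electronic energy at ωB97X-D/6-311+G(d,p)//B3LYP-D3(BJ)/def2-SVP in the gas phase.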